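What can be said about the barrier of this rearrangement before anything is computed for the molecule itself? Start with the drawings. The reactant is `C[O:4][C@H:5](C)[C@@:9](C)(N)[CH:7](C)C` and the product is `C[O:4][C@@:9](C)(N)[C@H:5](C)[CH:7](C)C`. In the reactant the methoxy oxygen O4 sits on C5, and C5 is bonded to C9, the carbon that bears the amino group, a methyl group and the isopropyl carbon C7. In the product O4 sits on C9 and C7 sits on C5. The two groups have swapped places across the C5 to C9 link, which stays intact. Four bonds carry the change: C5-O4 breaks, C9-C7 breaks, C9-O4 forms, C5-C7 forms. The reacting atoms O4, C5, C7 and C9 form a ring of four atoms at the transition state.

Other reactions with the same bond changes have been treated already, and they can serve as a yardstick. What makes them one class, and how many are there?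

The class is defined by the bonds that form and break (C5-C7 and C9-O4 form, and C9-C7 and C5-O4 break), by one reactant molecule and by the RGD1 data set, computed anew at B3LYP-D3(BJ)/def2-SVP; nothing else is shared by rule. The numbers of the class are counted over the 57 reactions of this class from the RGD1 data set that we have computed anew, each with a path of our own that joins its two ends.

How stretched are the four bonds at such a saddle point? Among these transition states the calculations give a median C9-O4 length of 2.38 Å at the transition states of the class, along with a 90th-percentile C5-C7 length of 2.33 Å and a 10th-percentile C5-O4 length of 1.93 Å. The card also offers a length for each of the four bonds of this molecule. For the two forming bonds, the class card's estimate of 2.15 Å for C5-C7 at the transition state, made without this reaction, came out 0.01 Å too short, and the class card's estimate of 2.38 Å for C9-O4 at the transition state, made without this reaction, came out 0.05 Å too short. For the two breaking bonds, the class card's estimate of 2.23 Å for C9-C7 at the transition state, made without this reaction, came out 0.14 Å too short, and the class card's estimate of 2.18 Å for C5-O4 at the transition state, made without this reaction, came out 0.12 Å too long. The optimised saddle point of this reaction itself has lengths of 2.16 Å for C5-C7 and 2.43 Å for C9-O4 and 2.37 Å for C9-C7 and 2.06 Å for C5-O4 at the transition state.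

Lengths alone do not tell how far a bond has changed, and for that a convention is needed: bond orders are Wiberg bond orders in the IAO basis, at B3LYP-D3(BJ)/def2-SVP. Which of the two new bonds has come further? On that measure, at the transition state, C5-C7 is further along than C9-O4. How do the breaking bonds stand against the forming ones? Here C9-C7 is further along than C5-C7 at the transition state, and C5-O4 is further along than C5-C7 at the transition state. As for the place of the saddle point along the path, the saddle point is central.

Now the energies, with the convention stated once: unless something else is named, an energy here is an electronic energy at ωB97M-V/def2-TZVP on geometries from B3LYP-D3(BJ)/def2-SVP in the gas phase, and a barrier is counted from the minimum at the reactant end of the path. How high do barriers of this class lie? The anchor is a median barrier of the class of 86.7 kcal/mol in electronic energy above the minimum at the reactant end of the path. Toward the upper end of the spread stands a 90th-percentile barrier of the class of 93.4 kcal/mol.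

What does the card say for this molecule, and how did that turn out? For the methoxy and isopropyl swap, the class card's estimate of 86.6 kcal/mol for the barrier in electronic energy above the minimum at the reactant end of the path at ωB97M-V/def2-TZVP//B3LYP-D3(BJ)/def2-SVP in the gas phase, made without this reaction, came out 3.1 kcal/mol too low. How reliable is such a figure across the set? The test of the card on its own members gives a mean absolute error of 4.1 kcal/mol for the card's own estimate of the barrier in electronic energy (the median of the other members), each member left out in turn, and for 32% of the members the left-out estimate lies within two kcal/mol of the calculated barrier.

Reactant and product contain the same groups in a different arrangement, which leaves the question of the energy between them. The two minima are joined by a reaction energy of -0.3 kcal/mol in electronic energy between the minima at the two ends of the path at ωB97M-V/def2-TZVP//B3LYP-D3(BJ)/def2-SVP in the gas phase. For the climb itself, the calculation on this molecule finds an 89.7 kcal/mol barrier in electronic energy above the minimum at the reactant end of the path at ωB97M-V/def2-TZVP//B3LYP-D3(BJ)/def2-SVP in the gas phase.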